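The question: for the step `CO[C:3]1=[CH:10][C@@H:4]2[O:9][C:5](=O)[C@H:1]1[C:8](C)=[CH:2]2>>CO[c:3]1[cH:10][cH:4][cH:2][c:8](C)[cH:1]1.O=[C:5]=[O:9]`, which bonds change, in what order, and how high is the barrier?

C1 carries the carbonyl carbon C5 and is bonded to C3, which bears the methoxy group, and to C8, which bears the methyl group. C4 carries the oxygen O9 and is bonded to C10 and C2. C3-C10 and C8-C2 are drawn as ring double bonds, and O9 and C5 form a bridge between C4 and C1. The bonds that break are C1-C5 and C4-O9. O9 and C5 leave with the carbonyl oxygen as carbon dioxide, and the ring left behind is a benzene ring with the methoxy and methyl groups on it.

As drawn, from left to right, this step is a retro-Diels-Alder loss of carbon dioxide from the bicyclic adduct of a 2-pyrone and an alkyne.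

The forecaster reasoned that the two breaking bonds would differ in kind and need not lengthen in step. It expected the allylic C4-O9 to run ahead of the stiffer C1-C5. The forecaster pictured a path in two stages: a stretch of C4-O9 that would be followed by rupture of C1-C5. The forecaster inferred an early transition state because a benzene ring and a stable gas would both arise. The forecaster argued that the methoxy group on C3 would lower the cost of stretching C4-O9, and that this should keep the barrier down.

Now the path, as the calculation follows it. Barriers are counted from the minimum at the reactant end of the path; unless something else is named they are given in electronic energy, in the gas phase, at B3LYP-D3(BJ)/def2-SVP. Bond orders are Wiberg bond orders in the IAO basis and charges are IAO charges.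

Take C1-C5 and C4-O9: at 26% of the stretch of the path in which the bonds change the electronic energy at B3LYP-D3(BJ)/def2-SVP in the gas phase is 11.5 kcal/mol above the minimum at the reactant end of the path, with C1-C5 at 1.65 Å (bond order 0.77), C4-O9 at 1.87 Å (0.53).

Where does the transition state lie? The transition state comes at 33% of the stretch of the path in which the bonds change. The blind forecast that the transition state would be early holds: the two breaking bonds have made 36% of their change in bond order at the transition state, on average: by that measure (under 40% early, over 60% late) it is early; where it lies on the way, in per cent of the stretch, is another measure.

How high is the barrier? The step has a 16.7 kcal/mol barrier in electronic energy above the minimum at the reactant end of the path at ωB97M-V/def2-TZVP//B3LYP-D3(BJ)/def2-SVP in the gas phase. The path itself carries a 12.1 kcal/mol barrier in electronic energy above the minimum at the reactant end of the path at B3LYP-D3(BJ)/def2-SVP in the gas phase. The blind forecast of 25.0 kcal/mol for the barrier in electronic energy above the minimum at the reactant end of the path at B3LYP-D3(BJ)/def2-SVP in the gas phase came out 12.9 kcal/mol too high.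

Do the two bonds change together or one after the other? The blind forecast that C4-O9 would change before C1-C5 along the path holds: along the path C4-O9 changes before C1-C5. C4-O9 reaches half of its change at 33% of the stretch of the path in which the bonds change, and C1-C5 reaches half of its change at 54% of that stretch. On the shape of the path, the blind forecast that the path would run in two stages does not hold: along the path the bonds change in one stage.

Then, for C1-C5 and C4-O9, at 49% of the stretch of the path in which the bonds change the electronic energy at B3LYP-D3(BJ)/def2-SVP in the gas phase is 8.7 kcal/mol above the minimum at the reactant end of the path, with C1-C5 at 1.84 Å (bond order 0.52), C4-O9 at 2.11 Å (0.22).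

At 49% of that stretch the path is not yet at its end: the energy there lies 57.7 kcal/mol above the minimum at the product end of the path. The calculation finds a reaction energy in electronic energy between the minima at the two ends of the path at B3LYP-D3(BJ)/def2-SVP in the gas phase that comes to -49.0 kcal/mol.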